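Look at what sits on and next to the reacting atoms in `C1COC([C:7]([CH:2]=[CH2:5])=[N+:4]=[N-:3])O1>>C1COC([C:7]2=[CH:2][CH2:5][N:3]=[N:4]2)O1`. As drawn, from left to right, this step is a 1,5-electrocyclisation of a vinyldiazo compound to a 3H-pyrazole. Which groups do you see on the reactant, `[CH2:5]=[CH:2][C:7](=[N+:4]=[N-:3])C1OCCO1`? C7 is the diazo carbon: it is bonded to N4, with N3 at the end of that chain, and it carries two carbon substituents. One is the vinyl group, in which C2 bears one hydrogen and is double-bonded to the terminal methylene carbon C5. The other is a dioxolane ring, attached through its acetal carbon, the carbon between the two ring oxygens. As drawn, N4 has the formal positive charge and N3 the formal negative one. Where does the new bond go? C5-N3 forms, joining the two ends of the chain N3, N4, C7, C2, C5. C2-C7 rises to a double bond, and C5-C2 and C7-N4 each drop to a single bond. What do you get? In `[CH:2]1=[C:7](C2OCCO2)[N:4]=[N:3][CH2:5]1` those five atoms make up a five-membered ring, in which C5 is the one saturated carbon and no atom bears a formal charge. No structure was relaxed in a solvent model: each such model acts on the gas-phase geometries as they are; a barrier is counted from the reactant at its lowest located minimum; every barrier here is an electronic energy at B3LYP-D3(BJ)/def2-SVP. The barrier of this step is 25.7 kcal/mol in a conductor-like polarizable continuum model of acetonitrile, 25.0 kcal/mol in the SMD (solvation model based on density) continuum model of acetonitrile, a shift of -0.7 kcal/mol with the change of model. Looking at all 97 counted steps of this class, the shifts centre on a median of -0.6 kcal/mol, with eight of ten inside -0.7 kcal/mol to -0.3 kcal/mol; this step is one of the counted; it lies at the lower edge of that span. If a further step of this class is in question, take 0.6 kcal/mol off the value in the conductor-like model of acetonitrile, and the result estimates that step's barrier in the SMD model of acetonitrile, plus or minus 0.3 kcal/mol, the farthest that the span runs from its median; that margin is on the change of model alone. Worked through for this step, 25.7 kcal/mol less 0.6 kcal/mol equals 25.1 kcal/mol; in the SMD model of acetonitrile the calculation finds 25.0 kcal/mol, and that leaves 0.1 kcal/mol, inside the margin; without the 0.6 kcal/mol of the rule the gap is 0.7 kcal/mol.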